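`c1ccc(-[c:3]2[c:4]([O:10][CH2:11][CH:7]=[CH2:9])cc[cH:2][cH:5]2)nc1`

On the ring carbon C4 sits the oxygen O10, which bears an allyl chain running through C11, C7 and C9. The neighbouring ring carbon C3 carries a pyridyl group and no hydrogen. The reaction as drawn is `c1ccc(-[c:3]2[c:4]([O:10][CH2:11][CH:7]=[CH2:9])cc[cH:2][cH:5]2)nc1>>C1=C[CH:2]=[CH:5][C@:3](c2ccccn2)([CH2:9][CH:7]=[CH2:11])[C:4]1=[O:10]`. The step drawn here, read from left to right, is a Claisen-type [3,3]-sigmatropic rearrangement of an allyl vinyl or allyl aryl ether, sulfide or amine. C3-C9 forms and O10-C11 breaks in the same step. C4-O10 rises to a double bond, C7-C9 drops to a single bond, and C11-C7 rises to a double bond. In the ring, C3-C4 and C5-C3 drop to single bonds and C2-C5 rises to a double bond. C3 ends as a quaternary carbon holding the pyridyl and allyl groups, and C4 ends as the carbonyl carbon of a cyclohexadienone.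

From these structures one would expect the step to cost the stabilisation of the aromatic ring. The forecaster reasoned that the new carbonyl at C4 and the conjugation of the dienone would repay this only in part. It expected further compression at the quaternary carbon. The forecaster concluded that the step should be uphill. The forecaster reasoned that the transition state should already disturb the aromatic sextet. The forecaster expected the boat shape to cost more than a chair because of eclipsing between the two allyl-like fragments. It reasoned that the migrating methylene would come close to the ring beside the pyridyl group.

The level is ωB97M-V/def2-TZVP//B3LYP-D3(BJ)/def2-SVP in the gas phase, the energies are given in electronic energy and a barrier is counted from the reactant at its lowest located minimum, unless something else is named. The calculation places the saddle point at a 42.3 kcal/mol barrier in electronic energy above the reactant at its lowest located minimum at ωB97M-V/def2-TZVP//B3LYP-D3(BJ)/def2-SVP in the gas phase. For the height of this climb, the blind forecast of 36.0 kcal/mol for the barrier in electronic energy above the reactant at its lowest located minimum at ωB97M-V/def2-TZVP//B3LYP-D3(BJ)/def2-SVP in the gas phase came out 6.3 kcal/mol too low.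

The first correction gives a 40.3 kcal/mol barrier in electronic energy with zero-point energy above the reactant at its lowest located minimum at ωB97M-V/def2-TZVP//B3LYP-D3(BJ)/def2-SVP in the gas phase. Next comes a 40.2 kcal/mol barrier in enthalpy above the reactant at its lowest located minimum at ωB97M-V/def2-TZVP//B3LYP-D3(BJ)/def2-SVP in the gas phase. The thermal treatment then yields a 41.2 kcal/mol barrier in free energy (harmonic, 1 atm) above the reactant at its lowest located minimum at ωB97M-V/def2-TZVP//B3LYP-D3(BJ)/def2-SVP in the gas phase. A further treatment of the vibrations gives a 40.9 kcal/mol barrier in free energy (low modes after Grimme, 1 atm) above the reactant at its lowest located minimum at ωB97M-V/def2-TZVP//B3LYP-D3(BJ)/def2-SVP in the gas phase. The standard state of a free energy for dissolved species is the reference concentration at which each species is counted. With that reference in place, the calculation arrives at a 41.2 kcal/mol barrier in free energy (harmonic, 1 M) above the reactant at its lowest located minimum at ωB97M-V/def2-TZVP//B3LYP-D3(BJ)/def2-SVP in the gas phase and at a 40.9 kcal/mol barrier in free energy (low modes after Grimme, 1 M) above the reactant at its lowest located minimum at ωB97M-V/def2-TZVP//B3LYP-D3(BJ)/def2-SVP in the gas phase.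

The count so far starts at the reactant's lowest minimum, and the path itself begins at a minimum of its own. From there the climb is a 41.0 kcal/mol barrier in electronic energy above the minimum at the reactant end of the path at ωB97M-V/def2-TZVP//B3LYP-D3(BJ)/def2-SVP in the gas phase.

The step ends with a reaction energy that comes to 10.6 kcal/mol in electronic energy between the minima at the two ends of the path at ωB97M-V/def2-TZVP//B3LYP-D3(BJ)/def2-SVP in the gas phase. The geometry calculation returns a reaction energy that comes to 12.7 kcal/mol in electronic energy between the minima at the two ends of the path at B3LYP-D3(BJ)/def2-SVP in the gas phase. The last figure is a reaction energy that comes to 11.6 kcal/mol in electronic energy between the reactant and the product, each at its lowest located minimum at ωB97M-V/def2-TZVP//B3LYP-D3(BJ)/def2-SVP in the gas phase. The blind forecast of 8.0 kcal/mol for the reaction energy in electronic energy between the reactant and the product, each at its lowest located minimum at ωB97M-V/def2-TZVP//B3LYP-D3(BJ)/def2-SVP in the gas phase came out 3.6 kcal/mol too low.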